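Which end of bromoacetylene ends up on sulfur when it adds to this nitrile sulfide?

Let us take the drawings slowly and begin with what sits on each reacting atom. One partner is `CCC(=O)c1ccc([C:9]#[N+:7][S-:2])cc1`. Its linear chain runs C9, N7, S2. C9 carries the aryl ring, and that ring bears a ketone group at the position opposite. S2 is the terminal atom, bonded to N7 alone, and it carries the formal negative charge, while N7 carries the formal positive one. The other partner is `[CH:5]#[C:4]Br`, where a triple bond joins C4 and C5. C4 carries the bromine and C5 carries a hydrogen.

Each molecule has two ends ready to bond, so there are two ways of joining them. Either way the product is drawn with a five-membered ring. The same four atoms react on both paths, and only the pairing differs. The substituted carbon at sulfur path forms C9-C5 and S2-C4, and it gives `CCC(=O)c1ccc(-[c:9]2[cH:5][c:4](Br)[s:2][n:7]2)cc1`. The substituted carbon at carbon path forms C9-C4 and S2-C5, and it gives `CCC(=O)c1ccc(-c2nscc2Br)cc1`.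

From the structures alone, the forecaster expected a difference between these two. Joining C4 to C9 would set the bromine right beside the aryl ring, and the forecaster reasoned that this would burden that path. The bare sulfur end should accept the brominated carbon with ease, since its new bond would be long and soft. The forecaster also thought that S2 would be the nucleophilic end of the dipole and C9 the electrophilic end. Bromine should donate lone-pair density into the alkyne, and that would steer sulfur toward C4 and leave C5 for C9. The ketone on the ring should sharpen this by making C9 more electrophilic. The forecaster judged that the substituted carbon at sulfur path would have the lower barrier.

For all the energies here, barriers are counted from the separated molecules; unless something else is named they are given in electronic energy, in the gas phase, at ωB97M-V/def2-TZVP//B3LYP-D3(BJ)/def2-SVP. The blind forecast that the substituted carbon at sulfur path would have the lower barrier does not hold: the barrier in electronic energy above the separated molecules at ωB97M-V/def2-TZVP//B3LYP-D3(BJ)/def2-SVP in the gas phase on the substituted carbon at carbon path, 12.2 kcal/mol, and that on the substituted carbon at sulfur path, 11.9 kcal/mol, are about the same.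

Now let us follow each path up to its saddle point and look at the atoms that are meeting. The optimised structure shows C9-C5 at 2.32 Å and S2-C4 at 2.77 Å at the transition state of the substituted carbon at sulfur path. Turning to the rival pairing, the optimised geometry has C9-C4 at 2.38 Å and S2-C5 at 2.66 Å at the transition state of the substituted carbon at carbon path.

With both structures in view, we can return to the energies. As for the gap between the two barriers, the barrier in electronic energy above the separated molecules at ωB97M-V/def2-TZVP//B3LYP-D3(BJ)/def2-SVP in the gas phase of the substituted carbon at sulfur path and that of the substituted carbon at carbon path lie 0.3 kcal/mol apart, which counts as about the same. The substituted carbon at sulfur path and the substituted carbon at carbon path lie too close to name a winner.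

What can be said of the saddle points themselves? By bond order is meant the Wiberg bond order in the IAO basis, by charge the IAO charge, at B3LYP-D3(BJ)/def2-SVP. On their place along the path, the transition state is early in both paths. For the pair of forming bonds, at the transition state of the substituted carbon at sulfur path, C9-C5 and S2-C4 are about equally far along. Likewise, S2-C5 and C9-C4 are about equally far along at the transition state of the substituted carbon at carbon path.

Next, take the atoms that come from the nitrile sulfide: the two paths are about the same in the charge on C9 and the charge on S2, all at the transition state. The alkyne carbons remain to be compared. Here the calculation places C5 with a charge of -0.25 e at the transition state of the substituted carbon at sulfur path and C4 with a charge of -0.17 e. The rival saddle point has C5 with a charge of -0.20 e at the transition state of the substituted carbon at carbon path and C4 with a charge of -0.22 e.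

Beyond the saddle points lie the two products drawn at the start, and the reaction energy in electronic energy between the separate, relaxed molecules of the two sides at ωB97M-V/def2-TZVP//B3LYP-D3(BJ)/def2-SVP in the gas phase on the substituted carbon at carbon path, -90.9 kcal/mol, and that on the substituted carbon at sulfur path, -91.4 kcal/mol, are about the same. The same two structures also carry a second pair of barriers, and the barrier in electronic energy above the separated molecules at B3LYP-D3(BJ)/def2-SVP in the gas phase on the substituted carbon at sulfur path, 8.1 kcal/mol, is lower than that on the substituted carbon at carbon path, 9.2 kcal/mol.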